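At the reactant end of the path two molecules stand side by side with every bond still as drawn: `[NH+](=[CH:3]\[OH:2])/[CH2-:5]`, which carries a formally negative methylene carbon C5 on a formally positive nitrogen and a hydroxyl group O2-H2 on C3, and the formamide `N[CH:7]=[O:4]` with its carbonyl group C7-O4. The product is `N[CH:7]([OH:4])[CH2:5]N[CH:3]=[O:2]`. Reading one drawing against the other gives the list of changes. C7-C5 forms and links the two molecules. O4-H2 forms, while O2-H2 breaks, so that H2 passes from one oxygen to the other. C7-O4 drops to a single bond, as does the bond between C3 and its nitrogen, and C3-O2 rises to a double bond, which leaves a formyl group on the nitrogen. The reacting atoms form a ring of seven atoms at the transition state.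

The drawings leave several matters open. Where on the path does the transition state lie? How high is it? Does H2 leave O2 as it arrives at O4, or is there an interval between the two events? And what remains to be done once the energy has passed its maximum?

Two conventions are needed for what comes next: the bond orders are of Wiberg's kind, in the IAO basis, and what follows is electronic energy at B3LYP-D3(BJ)/def2-SVP in the gas phase wherever nothing else is named, with each barrier counted from the complex of the two partners.

The place to look on the way up is the carbon-carbon distance on one side of the ring and the position of H2 between its two oxygens on the other. In the calculation, 26% into the stretch of the path in which the bonds change, the electronic energy at B3LYP-D3(BJ)/def2-SVP in the gas phase stands at 11.1 kcal/mol above the complex of the two partners; C7-C5 is 2.24 Å long (bond order 0.36), O4-H2 is 1.50 Å long (0.24), O2-H2 is 1.06 Å long (0.62). As for the location of the saddle point, the transition state comes at 30% of the stretch of the path in which the bonds change. The computed path has a barrier in electronic energy above the complex of the two partners at B3LYP-D3(BJ)/def2-SVP in the gas phase that comes to 11.2 kcal/mol. A single-point evaluation on the same geometries returns a barrier in electronic energy above the complex of the two partners at ωB97M-V/def2-TZVP//B3LYP-D3(BJ)/def2-SVP in the gas phase that comes to 12.1 kcal/mol.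

The question of the hydrogen transfer concerns two bonds that share one atom, and it can be put to the bond orders directly. On this the calculation is explicit: along the path O4-H2 and O2-H2 change together. How the carbon-carbon bond is placed relative to the transfer along the whole path is not a matter this account decides; what can be said refers to the saddle point, where at the transition state, C7-C5 is further along than O4-H2.

Beyond the maximum, the quantities of interest are the same three as on the ascent: the length of the link between the two former molecules, the bond of H2 to its new oxygen, and what is left of its contact with the old one. On the product side of the path, 74% into the stretch of the path in which the bonds change, the electronic energy at B3LYP-D3(BJ)/def2-SVP in the gas phase stands at 24.7 kcal/mol below the complex of the two partners; C7-C5 is 1.67 Å long (bond order 0.89), O4-H2 is 0.97 Å long (0.77), O2-H2 is 1.73 Å long (0.09).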